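A: Start with what the forecaster could see: the structures, the bonds that change, the level and the medium. It could see no number of the calculation. The step as drawn is `C[C:3]1=[C:4](C)[C@H:7](C2OCCO2)[C:9]1=O>>C[C:3](/[C:4](C)=[CH:7]/C1OCCO1)=[C:9]=O`.

B: What can anyone read off those structures?

A: There is a four-membered ring of C3, C4, C7 and C9. C9 carries the carbonyl oxygen. C3 and C4 share the ring double bond and each carries a methyl group. C7 carries one hydrogen and a dioxolane ring, attached through its acetal carbon.

B: And what has to change between the two sides?

A: C9-C7 breaks, so the ring opens. C4-C7 rises to a double bond, C9-C3 rises to a double bond, and C3-C4 drops to a single bond.

A: The step drawn here, read from left to right, is an electrocyclic ring opening of a cyclobutenone to a vinylketene.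

B: How did the forecaster reason toward a barrier from that?

A: The forecaster reasoned that the substituent on C7 would rotate outward during the opening. It reasoned that the group's electronic preference and its size would both favour that motion. The barrier should then carry no penalty from a disfavoured rotation.

B: What look did it give the transition state?

A: The forecaster pictured C9-C7 as stretched and the pi system as only partly reorganized. The ketene should be only partly formed at that point. It concluded that the transition state would be central.

B: Then to the calculation. What stands at the top of the path?

A: The optimised structure has a single imaginary frequency of 504i cm-1. The path runs in one stage.

B: Take the breaking bond next.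

A: Along the path the calculation has a C9-C7 distance of 1.57 Å at the reactant end of the path and a C9-C7 distance of 2.15 Å at the transition state. On that distance, the forecast of 2.10 Å for C9-C7 is 0.05 Å shorter than the calculated value and counts as a hit.

B: What about the electrons in the ring?

A: Charges and bonds come next. By bond order is meant the Wiberg bond order in the IAO basis, by charge the IAO charge, at B3LYP-D3(BJ)/def2-SVP. The carbonyl carbon has 0.37 e on C9 at the reactant end of the path and 0.38 e on C9 at the transition state. Its partner in the breaking bond has -0.19 e on C7 at the reactant end of the path and -0.27 e on C7 at the transition state.

B: And the bonds themselves?

A: The breaking bond shows a bond order of 0.39 for C9-C7, and C9-C7 has made 60% of its change in bond order. The other three bonds show a bond order of 1.36 for C9-C3, a bond order of 1.34 for C4-C7 and a bond order of 1.32 for C3-C4. The blind forecast that the transition state would be central does not hold: this is a late transition state.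

B: That leaves the energies. How high is the climb?

A: Unless something else is named, an energy here is an electronic energy at ωB97M-V/def2-TZVP on geometries from B3LYP-D3(BJ)/def2-SVP in the gas phase, and a barrier is counted from the minimum at the reactant end of the path. The ring opening carries a reaction energy in electronic energy between the minima at the two ends of the path at ωB97M-V/def2-TZVP//B3LYP-D3(BJ)/def2-SVP in the gas phase that comes to 11.0 kcal/mol. For the climb itself the calculation gives a barrier of 30.3 kcal/mol in electronic energy above the minimum at the reactant end of the path at ωB97M-V/def2-TZVP//B3LYP-D3(BJ)/def2-SVP in the gas phase. The blind forecast of 26.0 kcal/mol for the barrier in electronic energy above the minimum at the reactant end of the path at ωB97M-V/def2-TZVP//B3LYP-D3(BJ)/def2-SVP in the gas phase lies 4.3 kcal/mol under the calculated value.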